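The forecaster could see the drawn structures, the labelled atoms and the bonds that change; it could see no energy, no optimised length and no bond order. The reactant is `[H]/N=[CH:2]\[N:1](C)[CH:5]=[C:7](O)O`. In it N1 carries a methyl group and stands between two carbons: C2, the carbon of the imine group, and C5, which is doubly bonded to C7. C7 bears two hydroxyl groups. The product is `[H]/N=[CH:2]\[C@H:5]1[C:7](O)(O)[N:1]1C`. Here N1, C5 and C7 make up a three-membered ring, C7 still carries both hydroxyl groups, and the imine carbon C2 is attached to C5. Reading one drawing against the other, C5-C2 forms, N1-C7 forms and N1-C2 breaks, while C7-C5 drops to a single bond. The imine group thus moves from the nitrogen to the neighbouring carbon in the same step in which the small ring closes. At the transition state the reacting atoms form a ring of four atoms.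

The forecaster reasoned that the lone pair on the nitrogen is spread over both the imine and the enol double bond, and that this conjugation would be given up. It reasoned that the two hydroxyl groups on C7 should make that carbon a poor partner for the nitrogen. The forecaster thought that closing a three-membered ring would cost further energy, so that the product should lie above the reactant. From an energy-consuming step the forecaster inferred that the barrier should be large and that the saddle point should look like the closed product. For the geometry the forecaster pictured the migrating carbon bridged between its old and its new partner. It reasoned that a product-like saddle point should have the bond from C2 to the nitrogen already stretched, and that the new bond from C2 to C5 should be tighter than a partly made bond usually is.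

The geometry comes first in the calculation. The new carbon-carbon contact appears in the optimised saddle point as a C5-C2 distance of 1.82 Å at the transition state, against a C5-C2 distance of 1.49 Å at the product end of the path. On this length, the blind forecast of 2.05 Å for C5-C2 at the transition state is 0.23 Å longer than the calculated value. The bond that the nitrogen gives up starts from an N1-C2 distance of 1.40 Å at the reactant end of the path, and the saddle point has an N1-C2 distance of 1.51 Å at the transition state. The forecast of 1.95 Å for N1-C2 is 0.44 Å longer than the calculated value. The ring-closing contact is found as an N1-C7 distance of 1.51 Å.

How far has each bond come? To fix the terms, the bond orders are of Wiberg's kind, in the IAO basis and the charges are IAO charges, at B3LYP-D3(BJ)/def2-SVP. For the ring closure, N1-C7 has covered 80% of the way to its product bond order at the transition state, and for the migration terminus, C5-C2 has covered 50% of the way to its product bond order. For the departing bond, N1-C2 has covered 31% of the way to its product bond order. Over the set, the three forming and breaking bonds have made 53% of their change in bond order on average. As to where the saddle point lies on the path, the blind forecast that the transition state would be late does not hold: the saddle point is central.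

The energies remain. By convention, barriers are counted from the minimum at the reactant end of the path; unless something else is named they are given in electronic energy, in the gas phase, at ωB97M-V/def2-TZVP//B3LYP-D3(BJ)/def2-SVP. The two ends of the path are separated by a reaction energy of 17.3 kcal/mol in electronic energy between the minima at the two ends of the path at ωB97M-V/def2-TZVP//B3LYP-D3(BJ)/def2-SVP in the gas phase. The climb to the four-atom saddle point is obtained as a barrier in electronic energy above the minimum at the reactant end of the path at ωB97M-V/def2-TZVP//B3LYP-D3(BJ)/def2-SVP in the gas phase that comes to 78.8 kcal/mol. Set against this value, the blind forecast of 45.0 kcal/mol for the barrier in electronic energy above the minimum at the reactant end of the path at ωB97M-V/def2-TZVP//B3LYP-D3(BJ)/def2-SVP in the gas phase lies 33.8 kcal/mol under the calculated value.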